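Which bonds have to be made and broken in `C[C:8](C)=[O+:7][O-:2].N#CCC[SH:9]>>C[C:8](C)([O:7][OH:2])[S:9]CCC#N`, and how does the reaction energy of this step come out?

C8-S9 and O2-H9 have to be made, and S9-H9 has to be broken. The step drawn here, read from left to right, is an addition of the S-H bond of a single thiol molecule across a carbonyl oxide, computed in the gas phase.

The left side holds two molecules. The carbonyl oxide `C[C:8](C)=[O+:7][O-:2]` is drawn with a double bond between C8 and O7, a positive formal charge on O7 and a negative formal charge on the terminal oxygen O2. Two methyl groups sit on C8. The thiol `N#CCC[SH:9]` carries H9 on S9, and its other substituent on S9 is a chain of two methylene groups that ends in a cyano group.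

The right side holds one molecule, `C[C:8](C)([O:7][OH:2])[S:9]CCC#N`, with no formal charge on any atom. C8 and O2 are the two ends of the three-atom chain of the carbonyl oxide: S9 attaches at one end, and H9 attaches at the other. C8-O7 drops to a single bond. Oxygen O7 now has two single bonds, and O2, with the former H9 on it, completes a hydroperoxy group. C8 is drawn with four single bonds on this side, and S9 has become a sulfide sulfur that joins C8 to the chain.

The level is B3LYP-D3(BJ)/def2-SVP in the gas phase, for geometries and harmonic frequencies too; in this class two molecules become one; for both reaction energies the reactant side's energy is taken off the product side's: a difference between the separate, relaxed molecules of the two sides; the free energies refer to 298.15 K and to ideal gases at 1 atm each; by the entropy term is meant minus the temperature times the step's change of entropy: plus where entropy falls, minus where it rises. This step's reaction energy is -43.0 kcal/mol in electronic energy and -25.4 kcal/mol in free energy: a correction of +17.6 kcal/mol. One molecule is left where two moved and turned freely, their lost motion now vibration: the entropy term alone comes to +13.8 kcal/mol; the remaining +3.8 kcal/mol of the correction comes from zero-point energy and thermal enthalpy. Over all 30,148 computed steps in which two molecules become one, whatever their class, none larger than 28 non-hydrogen atoms, the correction has a median of +18.1 kcal/mol, and four in five lie between +16.0 kcal/mol and +19.8 kcal/mol; where no class is known, the rule by the count of molecules serves: add 18.1 kcal/mol to the electronic reaction energy and keep a margin of 2.1 kcal/mol. That margin comes from the classes counted, most of them cycloadditions, and does not hold for every class: many steps that join two molecules add only about 15 kcal/mol. In this class by itself 92 steps are counted: a median correction of +17.8 kcal/mol, with four in five from +17.0 kcal/mol to +19.1 kcal/mol; this step's own correction lies inside that range. To estimate the reaction energy in free energy of a further step of this class, add 17.8 kcal/mol to its electronic reaction energy and allow a margin of 1.3 kcal/mol, that range's farthest reach from its median, which covers at least four in five of the counted steps; neither margin says how accurate a reaction energy is at this level: each measures the spread of the correction. Here the rule by the count of molecules yields -24.9 kcal/mol and the calculation -25.4 kcal/mol: a gap of 0.5 kcal/mol, inside that rule's margin of 2.1 kcal/mol. With the class's median instead, -43.0 kcal/mol plus 17.8 kcal/mol makes -25.2 kcal/mol, 0.2 kcal/mol away from the computed -25.4 kcal/mol, inside the class's margin of 1.3 kcal/mol; the nearer estimate is the class's.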